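`Fc1ccc([N:7]=[N+:3]=[N-:8])cc1.N#C[C:4](C#N)=[CH2:5]>>N#C[C:4]1(C#N)[N:7](c2ccc(F)cc2)[N:3]=[N:8][CH2:5]1`

`C[Si](C)(C)[N:7]=[N+:3]=[N-:8].N#C[C:4](C#N)=[CH2:5]>>C[Si](C)(C)[N:7]1[N:3]=[N:8][CH2:5][C:4]1(C#N)C#N`

The pair shown is made of two reactions of a single class: each time, from left to right as drawn, a 1,3-dipolar cycloaddition of an azide to an alkene.

One group separates the two reactions: N7 carries a 4-fluorophenyl group in the 4-fluorophenyl member and a trimethylsilyl group in the trimethylsilyl member. The left-hand side of each reaction holds two molecules. One is the azide, a chain of three nitrogen atoms in the sequence N7, N3, N8, with a formal positive charge on N3 and a formal negative charge on N8. The other is an alkene whose carbon C4 bears two cyano groups and whose carbon C5 is a methylene end. The right-hand side of each reaction holds one molecule, with a five-membered ring of N7, N3, N8, C5 and C4 and no formal charges. Two bonds form, N7-C4 and N8-C5. No pair of atoms loses its bond entirely: C4-C5 drops to a single bond, and N7-N3 drops to a single bond. In the 4-fluorophenyl member a ring carbon is bonded directly to N7, and the fluorine stands para to that carbon; in the trimethylsilyl member the silicon atom is bonded directly to N7. On each side the group sits directly on N7, an atom whose bonds change: on the left-hand side at the end of the azide chain, on the right-hand side as a ring atom between N3 and C4.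

The structures of reactants and products were optimised once, at B3LYP-D3(BJ)/def2-SVP, and their harmonic frequencies come from that level too; which member has the lower, that is the more negative, reaction energy is said only for differences above 1.0 kcal/mol; a reaction energy is, for both members, the difference between the separate, relaxed molecules of the two sides, left-hand side subtracted from right-hand side; the level B3LYP-D3(BJ)/def2-SVP and the gas phase are common to the four reaction energies; the conditions behind a free energy are an ideal gas at 1 atm for each molecule, and 298.15 K; where two molecules become one, the free motion of two is traded for vibration in one, and the entropy so lost puts the reaction energy in free energy above the electronic one.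

Taken in electronic energy, the reaction energy is -16.1 kcal/mol in the 4-fluorophenyl member's case and -15.4 kcal/mol in the trimethylsilyl member's: too close to call, the difference being 0.7 kcal/mol.

The 4-fluorophenyl member's reaction energy in free energy amounts to -0.7 kcal/mol, the trimethylsilyl member's to 1.3 kcal/mol; the difference comes to 2.0 kcal/mol, and the lower value belongs to the 4-fluorophenyl member.

Run the trimethylsilyl member's reaction forwards and the 4-fluorophenyl member's backwards, on paper: the energy of that exchange is the trimethylsilyl member's reaction energy less the 4-fluorophenyl member's.

The 4-fluorophenyl member's reaction energy shifts by +15.4 kcal/mol between electronic energy and free energy; the trimethylsilyl member's shifts by +16.7 kcal/mol; the difference between the two changes by 1.3 kcal/mol, from +0.7 kcal/mol to +2.0 kcal/mol.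

In this class, where 490 pairs of 505 reactions are counted, the median shift of a reaction energy is 17.6 kcal/mol in size, the median change of a difference 0.4 kcal/mol; eight in ten differences change by 0.7 kcal/mol or less; a lower member is named in electronic energy in 350 pairs; in free energy that member stays lower in 320, gives way in 1, and the call is too close in 29; this pair is one of the pairs counted for the class.

If a further pair from the class is to be judged, no correction is applied: the difference in electronic energy is taken over in free energy, and eight times out of ten that misses by 0.7 kcal/mol or less; the ranking is kept in 320 of 350 ranked pairs; for a single reaction energy the median shift is 17.6 kcal/mol: at least twice a difference's 0.4 kcal/mol; the counts compare one setting with the other and give no verdict on the harmonic treatment.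

The rule, applied to this pair, misses by 1.3 kcal/mol, outside the 0.7 kcal/mol allowed; and a ranking is possible in free energy (the 4-fluorophenyl member lower) but not in electronic energy.

How often such an estimate holds was counted on some computed cases of the class; for further cases it may hold less often.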